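I start from the drawing: `C[CH:7]=[N+:9]=[N-:8].COC(=O)[CH:4]=[C:6](C)C>>COC(=O)[C@@H:4]1[C@H:7](C)[N:9]=[N:8][C:6]1(C)C`. C7 carries one methyl group and one hydrogen. It is bonded to N9, and N9 is bonded to the end atom N8. C4 carries the ester group and one hydrogen. C6 carries two methyl groups. The step drawn here, read from left to right, is a 1,3-dipolar cycloaddition of a diazo compound to an alkene. The new bonds are C7-C4 and N8-C6, so two bonds form. C4-C6 drops to a single bond, and C7-N9 drops to a single bond. The ring of the product holds five atoms: C4, C7, N9, N8 and C6.

How high is the climb? The forecaster reasoned that the diazo carbon would prefer the alkene carbon remote from the ester. It judged that the pairing of C7 with C4 would lose the best orbital match. It also expected the two methyl groups on C6 to retard the addition. The forecaster thought that the nitrogen end at C6 would partly offset the penalty. It reasoned that the methyl group on C7 would help a little.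

Then the end point. The forecaster reasoned that exchanging a carbon-carbon pi bond and the cumulated diazo system for two sigma bonds would be strongly downhill. It expected the quaternary carbon, the ring and the lost ester conjugation to eat some of that gain.

Now I need an energy. Barriers are counted from the separated molecules; unless something else is named they are given in electronic energy, in the gas phase, at ωB97M-V/def2-TZVP//B3LYP-D3(BJ)/def2-SVP. The calculation finds a barrier in electronic energy above the separated molecules at ωB97M-V/def2-TZVP//B3LYP-D3(BJ)/def2-SVP in the gas phase that comes to 12.3 kcal/mol. The blind forecast of 20.0 kcal/mol for the barrier in electronic energy above the separated molecules at ωB97M-V/def2-TZVP//B3LYP-D3(BJ)/def2-SVP in the gas phase was 7.7 kcal/mol too high.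

Next I ask where the count starts. The second zero brings a barrier in electronic energy above the complex of the two partners at ωB97M-V/def2-TZVP//B3LYP-D3(BJ)/def2-SVP in the gas phase that comes to 17.4 kcal/mol. Counted from the complex of the two partners the barrier in electronic energy at B3LYP-D3(BJ)/def2-SVP in the gas phase is 7.2 kcal/mol higher than counted from the separated molecules. One caution: in a basis of this size each partner borrows the other's basis functions once the two are close, which lowers the complex and the transition state by a few kcal/mol against the separated molecules (basis-set superposition).

Now I turn to the method. Keeping the structures of the saddle point and of the minima on both sides as B3LYP-D3(BJ)/def2-SVP gave them, the barrier in electronic energy above the separated molecules in the gas phase is 8.8 kcal/mol at B3LYP-D3(BJ)/def2-SVP, 8.3 kcal/mol at PBE0-D3(BJ)/def2-SVP, 12.8 kcal/mol at ωB97X-D/6-311+G(d,p), 15.3 kcal/mol at ωB97X-D/def2-TZVP and 12.3 kcal/mol at ωB97M-V/def2-TZVP. I take the shifts one at a time. Set against B3LYP-D3(BJ)/def2-SVP, PBE0-D3(BJ)/def2-SVP//B3LYP-D3(BJ)/def2-SVP moves the barrier, counted from the separated molecules, by 0.5 kcal/mol, which counts as about the same, both in electronic energy in the gas phase. Next, set against B3LYP-D3(BJ)/def2-SVP, ωB97X-D/6-311+G(d,p)//B3LYP-D3(BJ)/def2-SVP raises the barrier, counted from the separated molecules, by 4.0 kcal/mol, both in electronic energy in the gas phase. And then, set against B3LYP-D3(BJ)/def2-SVP, ωB97X-D/def2-TZVP//B3LYP-D3(BJ)/def2-SVP raises the barrier, counted from the separated molecules, by 6.5 kcal/mol, both in electronic energy in the gas phase.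

The medium comes last. I begin with one solvent: going from the gas phase to a conductor-like polarizable continuum model of acetonitrile at B3LYP-D3(BJ)/def2-SVP, in electronic energy, moves the barrier, counted from the separated molecules, by 0.9 kcal/mol, which counts as about the same, and going from the gas phase to the SMD (solvation model based on density) continuum model of acetonitrile at B3LYP-D3(BJ)/def2-SVP, in electronic energy, moves the barrier, counted from the separated molecules, by 0.4 kcal/mol, which counts as about the same. Then I take the other solvent: going from the gas phase to a conductor-like polarizable continuum model of toluene at B3LYP-D3(BJ)/def2-SVP, in electronic energy, moves the barrier, counted from the separated molecules, by 0.5 kcal/mol, which counts as about the same, and going from the gas phase to the SMD (solvation model based on density) continuum model of toluene at B3LYP-D3(BJ)/def2-SVP, in electronic energy, moves the barrier, counted from the separated molecules, by 0.5 kcal/mol, which counts as about the same.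

I come to where the step leads. The calculation arrives at a reaction energy of -38.2 kcal/mol in electronic energy between the separate, relaxed molecules of the two sides at ωB97M-V/def2-TZVP//B3LYP-D3(BJ)/def2-SVP in the gas phase. The blind forecast of -32.0 kcal/mol for the reaction energy in electronic energy between the separate, relaxed molecules of the two sides at ωB97M-V/def2-TZVP//B3LYP-D3(BJ)/def2-SVP in the gas phase was 6.2 kcal/mol too high. The path has a reaction energy of -33.3 kcal/mol in electronic energy between the minima at the two ends of the path at ωB97M-V/def2-TZVP//B3LYP-D3(BJ)/def2-SVP in the gas phase. Next comes a reaction energy of -23.7 kcal/mol in electronic energy between the minima at the two ends of the path at B3LYP-D3(BJ)/def2-SVP in the gas phase.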